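`N#Cc1ccc([C:6]#[N+:10][N-:8][C:4]2=[C:2]([CH3:3])CCC2)cc1`

The bonds in question are H3-C6, which has to be made, and H3-C3, which has to be broken, and we write the step on the board as drawn: `N#Cc1ccc([C:6]#[N+:10][N-:8][C:4]2=[C:2]([CH3:3])CCC2)cc1>>N#Cc1ccc(/[CH:6]=[N:10]/[N:8]=[C:4]2/CCC[C:2]2=[CH2:3])cc1`. Let us read the left side slowly. H3 is one of the three hydrogens on the methyl carbon C3. C3 hangs on C2, and C2 carries a double bond to C4; both of these carbons belong to a five-membered ring. From C4 the chain runs on to N8, which bears the formal negative charge, then to N10, which bears the formal positive charge, and N10 is tied by a triple bond to C6. C6 in turn carries a benzene ring with a cyano group at the para position. The chain from C3 to C6 counts six atoms: C3, C2, C4, N8, N10, C6.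

Now the right side. The former H3 stands on C6, and C3 is a methylene end. C3-C2 rises to a double bond, C2-C4 drops to a single bond, and C4-N8 rises to a double bond. N10-C6 is drawn double here, where the left side has it triple. N8 and N10 carry no formal charge on this side. The hydrogen has travelled from one end of the chain to the other.

As drawn, from left to right, this step is a [1,6] shift of hydrogen from a methyl group, cis to the dipole on the far carbon of the vinyl group, to the nitrile carbon of an N-vinyl nitrile imine, giving an azine. This shift is one of two rival steps of this nitrile imine, and this calculation does not show it to beat the other, ring closure to a 4H-pyrazole.

Two conventions go on the board now. For the numbers that come, the level is B3LYP-D3(BJ)/def2-SVP in the gas phase, the energies are given in electronic energy and a barrier is counted from the minimum at the reactant end of the path, unless something else is named. By bond order is meant the Wiberg bond order in the IAO basis, by charge the IAO charge.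

Let us turn to the saddle point between these two structures. Where does the transition state lie? The transition state lies at 48% of the stretch of the path in which the bonds change. And by the change in bond order, is that saddle point early, central or late? The two forming and breaking bonds have made 47% of their change in bond order at the transition state, on average: by that measure (under 40% early, over 60% late) it is central; where it lies on the way, in per cent of the stretch, is another measure. How high does it stand? In the calculation, the climb comes out as a barrier that comes to 23.4 kcal/mol above the minimum at the reactant end of the path, in electronic energy at B3LYP-D3(BJ)/def2-SVP in the gas phase. Beside it we write a barrier that comes to 23.6 kcal/mol above the minimum at the reactant end of the path, in electronic energy at ωB97M-V/def2-TZVP//B3LYP-D3(BJ)/def2-SVP in the gas phase. Along the path the bonds change in one stage.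

We put a finger on H3 now, with C3 on one side and C6 on the other. At 50% of the stretch of the path in which the bonds change, the electronic energy at B3LYP-D3(BJ)/def2-SVP in the gas phase is 23.1 kcal/mol above the minimum at the reactant end of the path, with H3-C6 at 1.34 Å (bond order 0.49), H3-C3 at 1.39 Å (0.43). We keep our eyes on C6 and C3 and move on along the path. At 96% of that stretch the energy is 7.7 kcal/mol, with H3-C6 at 1.10 Å (bond order 0.87), H3-C3 at 2.00 Å (0.04). The path goes on beyond the point at 96% of that stretch: the energy there is still 31.5 kcal/mol above the minimum at the product end of the path. For the step as a whole we write a reaction energy of -23.8 kcal/mol between the minima at the two ends of the path, in electronic energy at B3LYP-D3(BJ)/def2-SVP in the gas phase. With the geometries unchanged, a better level, ωB97M-V/def2-TZVP, gives this step a reaction energy of -31.4 kcal/mol.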